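One bond has to be made in `CC(C)(C)[C:1]([C-:6](C#N)[N+:5](C1CC1)=[CH2:2])=[O:9]>>CC(C)(C)[C:1]1=[C:6](C#N)[N:5](C2CC2)[CH2:2][O:9]1`: C2-O9 forms, and no bond of the drawing has to be broken outright. As drawn, from left to right, this step is a ring closure of an acyl azomethine ylide to a 4-oxazoline. The drawing also changes the order of bonds along the chain. C1-O9 drops to a single bond. N5-C2 drops to a single bond. C6-C1 rises to a double bond.

The reactant `[CH2:2]=[N+:5]([C-:6](C#N)[C:1](=[O:9])C(C)(C)C)C1CC1` carries two formal charges. N5 bears the positive charge, the cyclopropyl group and the double bond to the methylene carbon C2. C6 bears the negative charge and the cyano group, and it is bonded to both N5 and C1. C1 bears the tert-butyl group and the carbonyl oxygen O9. The chain O9, C1, C6, N5, C2 therefore has five atoms, with the oxygen at one end and the methylene carbon at the other, so a bond between its ends closes a ring. The product `CC(C)(C)[C:1]1=[C:6](C#N)[N:5](C2CC2)[CH2:2][O:9]1` carries no formal charge and holds a five-membered ring with one nitrogen and one oxygen in it. The cyclopropyl group stays on N5, the cyano group on C6 and the tert-butyl group on C1.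

Unless something else is named, an energy here is an electronic energy at B3LYP-D3(BJ)/def2-SVP in the gas phase and a barrier is counted from the minimum at the reactant end of the path. Bond orders are Wiberg bond orders in the IAO basis. Along the path the bonds change in one stage.

How far apart are C2 and O9 at a point on the way up? In the calculation, the point at 27% of the stretch of the path in which the bonds change has an electronic energy at B3LYP-D3(BJ)/def2-SVP in the gas phase of 7.0 kcal/mol above the minimum at the reactant end of the path, with 2.24 Å for C2-O9 (bond order 0.22). How high does the path reach? The calculation finds a 7.8 kcal/mol barrier in electronic energy above the minimum at the reactant end of the path at B3LYP-D3(BJ)/def2-SVP in the gas phase, and beside it stands a 6.2 kcal/mol barrier in electronic energy above the minimum at the reactant end of the path at ωB97M-V/def2-TZVP//B3LYP-D3(BJ)/def2-SVP in the gas phase. Where does the transition state lie? On the computed path, 48% of the stretch of the path in which the bonds change lies before the transition state. How far has the forming bond come at that transition state? Early or late is judged here by the bond order: the forming bond has come 34% of its way at the transition state (early under 40%, late over 60%), which makes it early; the place on the way, in per cent of the stretch, is a second measure. Where along the stretch does C2-O9 reach the midpoint of its change? C2-O9 has made half of its change by 62% of the stretch of the path in which the bonds change. What do C2 and O9 show near the close of the stretch? The point at 99% of the stretch of the path in which the bonds change has an electronic energy at B3LYP-D3(BJ)/def2-SVP in the gas phase of 2.0 kcal/mol below the minimum at the reactant end of the path, with 1.50 Å for C2-O9 (bond order 0.85). The path goes on beyond the point at 99% of that stretch: the energy there is still 2.1 kcal/mol above the minimum at the product end of the path. The step comes out with a -4.1 kcal/mol reaction energy in electronic energy between the minima at the two ends of the path at B3LYP-D3(BJ)/def2-SVP in the gas phase.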